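Student: What does this step do to its two molecules, and what margin do I keep on its number for a further step of the same kind?

Tutor: Start from what the drawing shows at the reacting atoms: `Br[c:6]1nc[cH:3][n:5][n:9]1.C[Si](C)(C)C[C:4]#[CH:8]>>C[Si](C)(C)C[c:4]1[cH:3]cn[c:6](Br)[cH:8]1.[N:5]#[N:9]`. As drawn, from left to right, this step is a Diels-Alder reaction of a triazine or pyridazine with an alkyne in which dinitrogen leaves in the same kinetic step. From the saddle point the path followed at this level leads down to the aromatic ring and dinitrogen and passes the bicyclic adduct's geometry without stopping at a minimum.

The left side holds a six-membered triazine ring and a terminal alkyne. In the ring, C6 carries the bromine atom and is bonded to N9 and to a ring nitrogen that bears no label. C3 carries a hydrogen atom and is bonded to N5 and to an unlabelled ring carbon with a hydrogen of its own. N5 and N9 are neighbours in the ring. In the alkyne, C8 is the end carbon and carries a hydrogen atom. C4 carries a methylene group, and that methylene is bonded to a trimethylsilyl group. The right side also holds two molecules. One is a bromopyridine whose six-membered ring consists of C4, C3, the unlabelled carbon, the unlabelled nitrogen, C6 and C8. The other is dinitrogen, N5 and N9 joined by a triple bond. The new bonds are C6-C8 and C3-C4. The bonds that are gone are C6-N9 and N5-C3. C8-C4, a triple bond in the alkyne, is a ring bond in the pyridine.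

The energies are electronic, in the gas phase; the two levels differ in how the energy is computed, not in the structures: the geometries are those of B3LYP-D3(BJ)/def2-SVP; by reaction energy is meant the difference between the separate, relaxed molecules of the two sides. At B3LYP-D3(BJ)/def2-SVP this step's reaction energy is -102.9 kcal/mol; at ωB97M-V/def2-TZVP it is -104.3 kcal/mol; the shift is -1.4 kcal/mol. For this class (296 counted steps), the same change of level shifts the reaction energy by -1.8 kcal/mol in the median, by -2.9 kcal/mol to -1.0 kcal/mol in eight of ten; among those counted, this step lies inside that span. On a further step of the class, the class's rule gives that step's reaction energy at ωB97M-V/def2-TZVP as the one at B3LYP-D3(BJ)/def2-SVP less 1.8 kcal/mol, with a margin of 1.1 kcal/mol, as far as that span reaches from the median; it is the shift's spread that the margin measures: how near either level comes to the true value is another matter; a margin of more than half the median (1.1 kcal/mol on 1.8 kcal/mol) leaves the sign of the shift settled in eight cases of ten and its size open between -2.9 kcal/mol and -1.0 kcal/mol: what carries over is which way, not how far. Worked on this step, -102.9 kcal/mol less 1.8 kcal/mol makes -104.7 kcal/mol, against -104.3 kcal/mol at ωB97M-V/def2-TZVP, 0.4 kcal/mol away, inside the margin; the rule aside, 1.4 kcal/mol separates the value at B3LYP-D3(BJ)/def2-SVP from the value at ωB97M-V/def2-TZVP.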